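The question asks how high the barrier of the step `N#C[CH:6]=[CH2:5].C[N:4](O)[CH2:2][CH3:7]>>[CH2:7]=[CH2:2].C[N:4](O)[CH:6](C#N)[CH3:5]` lies and what its transition state looks like.

On seeing the two structures the forecaster thought of one concerted group transfer of the ene type. Partner A is `[CH3:7][CH2:2][N:4](C)O`, which bears C2, N4, C7 and H7, and partner B is `[CH2:5]=[CH:6]C#N`, which bears C5 and C6. As drawn, N4 carries a methyl group and a hydroxyl group and is bonded to C2, and C2 is bonded to C7, which carries H7. In partner B, C6 bears the cyano group and C5 is the terminal carbon of the alkene. Reading the two sides, N4-C6 forms and H7-C5 forms, while C2-N4 breaks and C7-H7 breaks. C2-C7 rises to a double bond, and C6-C5 drops to a single bond.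

The forecaster pictured one cyclic transition state through N4, C2, C7, H7, C5 and C6. It expected the lone pair on N4 to attack C6. The forecaster reasoned that the barrier should come from cleaving a carbon-nitrogen bond at the same time as a carbon-hydrogen bond. It assumed that the new bonds would be only partly formed at the saddle point. It expected the strong new nitrogen-carbon bond to be the gain. The forecaster thought the hydroxyl would make the lone pair less available and would also weaken the adjacent carbon-nitrogen bond. It judged that these two effects should roughly cancel. The carbon-nitrogen bond being broken should be stretched and still interacting, and the transferred hydrogen should be roughly midway. The forecaster concluded that the transition state should lie centrally along the path because breaking and forming should make comparable progress and the reaction should be only modestly exothermic.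

Turning to the energy, what follows is electronic energy at ωB97M-V/def2-TZVP on geometries from B3LYP-D3(BJ)/def2-SVP in the gas phase wherever nothing else is named, with each barrier counted from the separated molecules. The calculation finds a barrier of 71.8 kcal/mol in electronic energy above the separated molecules at ωB97M-V/def2-TZVP//B3LYP-D3(BJ)/def2-SVP in the gas phase. The blind forecast of 38.0 kcal/mol for the barrier in electronic energy above the separated molecules at ωB97M-V/def2-TZVP//B3LYP-D3(BJ)/def2-SVP in the gas phase came out 33.8 kcal/mol too low.

The optimised transition state has H7-C5 measuring 1.43 Å at the transition state. The forecast of 1.50 Å for H7-C5 came out 0.07 Å too long, which counts as a hit. The path opens with C2-N4 measuring 1.46 Å at the reactant end of the path and reaches the saddle point with C2-N4 measuring 1.66 Å at the transition state. The forecast of 2.10 Å for C2-N4 came out 0.44 Å too long. The two remaining bonds there appear as N4-C6 measuring 1.57 Å and C7-H7 measuring 1.46 Å.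

The motion across the saddle point comes with a single imaginary frequency of 1507i cm-1. In that mode, H7-C5 makes up 50% of the stretching of the four forming and breaking bonds in the imaginary mode, and C7-H7 makes up 49% of the stretching of the four forming and breaking bonds in the imaginary mode.

For the electrons and the bonds, the charges are IAO charges and the bond orders are of Wiberg's kind, in the IAO basis, at B3LYP-D3(BJ)/def2-SVP. Between the frontier orbitals of the separate molecules, the gap from the HOMO of partner A to the LUMO of partner B at B3LYP-D3(BJ)/def2-SVP, 4.3 eV, is smaller than the gap from the HOMO of partner B to the LUMO of partner A at B3LYP-D3(BJ)/def2-SVP, 9.6 eV. On the flow of charge, partner A has given up 0.29 e of charge at the transition state, and partner B has taken up 0.29 e of charge at the transition state. The bond order of H7-C5 at the transition state, 0.48, is smaller than that of N4-C6, 0.83, and the bond order of C2-N4 at the transition state, 0.72, is larger than that of C7-H7, 0.44.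

What remains is the course of the bond changes. Along the path the bonds change in one stage, and along the path N4-C6 changes before H7-C5. Along the path C7-H7 and H7-C5 change together. In terms of progress, N4-C6 stands at 84% of its change in bond order at the transition state, while C2-N4 stands at 28% of its change in bond order. At N4, forming thus runs ahead of breaking, whereas the forecaster had expected comparable progress. Of the two bonds to H7, H7-C5 stands at 50% of its change in bond order, and C7-H7 stands at 54% of its change in bond order. The four forming and breaking bonds have made 54% of their change in bond order on average. The blind forecast that the transition state would be central holds: the transition state is central.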